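`C[C:2](=[CH2:3])/[C:4](C)=[N:1]/O`

What has to be made and broken among C3-N1, C2-C3, C4-C2 and C4-N1 in `C[C:2](=[CH2:3])/[C:4](C)=[N:1]/O>>C[C:2]1=[C:4](C)[N:1](O)[CH2:3]1`? The steps of one class all share one pattern of changing bonds between the same elements; in this step a carbon-nitrogen bond forms, a carbon-carbon single bond becomes a double bond, a carbon-carbon double bond becomes a single bond and a carbon-nitrogen double bond becomes a single bond; the members are steps that start from one molecule, taken from a public data set and computed anew. The class takes in which changing bonds share an atom and leaves out all else in a structure; in size the members go up to 9 non-hydrogen atoms.

The starting molecule is an oxime, and nothing in the drawing carries a formal charge on either side of the arrow. Its reacting atoms lie along an open chain, C3, C2, C4 and N1. C3 is a terminal methylene carbon, doubly bonded to C2. C2 carries a methyl group and is singly bonded to C4. C4 carries a second methyl group and is doubly bonded to N1, and N1 carries the hydroxyl group of the oxime. Counted from the drawing, one bond is made and none is broken outright; the other three bonds change order. C3-N1 forms between the two ends of the chain. C2-C3 drops to a single bond, C4-N1 drops to a single bond, and C4-C2 rises to a double bond. At the saddle point the reacting atoms form a ring of four atoms. The product is a four-membered ring with one nitrogen in it. Its double bond lies between C2 and C4, each bearing a methyl group, and N1 bears the hydroxyl group and is bonded to both C3 and C4.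

One level throughout, B3LYP-D3(BJ)/def2-SVP, gas phase, geometries and harmonic frequencies included; in this class one molecule passes through the saddle point; each barrier is taken from the minimum at the reactant end of the path. To the electronic barrier is added the change in zero-point energy, the energy that a molecule's vibrations keep even at absolute zero. This step's barrier goes from 40.1 kcal/mol in electronic energy to 39.1 kcal/mol with zero-point energy: by -1.0 kcal/mol. Among 212 steps of this class the correction runs from -2.0 kcal/mol to -0.8 kcal/mol in four cases of five, with -1.3 kcal/mol as its median; the step told here lies inside that range. An estimate for a further step of the class: its electronic barrier with 1.3 kcal/mol taken off, give or take 0.7 kcal/mol; at least four counted steps in five bear that out. The rule's answer for this step is 38.8 kcal/mol, the calculated barrier 39.1 kcal/mol; they part by 0.3 kcal/mol: inside the margin.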